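In `Fc1cc(F)cc([N+:9]([CH-:2][CH:8]=[CH2:7])=[CH2:1])c1>>Fc1cc(F)cc([N:9]2[CH:2]=[CH:8][CH2:7][CH2:1]2)c1`, the bond to make is C1-C7, and none has to be broken outright. The step drawn here, read from left to right, is a 1,5-electrocyclisation of a C-vinyl azomethine ylide. The molecule on the left is an open chain through nitrogen. N9 carries a formal plus charge and is double-bonded to C1, a methylene end with two hydrogens. C2, the other carbon on N9, carries a formal minus charge and one hydrogen. C2 is joined to C8, which has one hydrogen and is double-bonded to C7, the second methylene end. N9 also carries a phenyl ring with two fluorines, each meta to the nitrogen. The molecule on the right is neutral, with both formal charges gone. Its new ring has five members, one nitrogen and four carbons, and contains one double bond. C1-C7 forms as a new single bond between the two methylene ends. N9-C1 drops to a single bond. C8-C7 drops to a single bond as well. C2-C8 rises to a double bond, with C2 attached to N9. Reaction energies are differences between the reactant and the product, each at its lowest located minimum; the energies are electronic, in the gas phase; only the level of the energy changes: the geometries are those of B3LYP-D3(BJ)/def2-SVP. At B3LYP-D3(BJ)/def2-SVP this step's reaction energy is -45.4 kcal/mol; at B3LYP-D3(BJ)/def2-TZVP it is -42.4 kcal/mol; that is a shift of +3.0 kcal/mol. In this class, with 124 steps counted, the median shift is +2.9 kcal/mol, with eight of ten between +2.3 kcal/mol and +3.9 kcal/mol; this step, one of those counted, lies inside that span. Given a further step of the class, add 2.9 kcal/mol to its reaction energy at B3LYP-D3(BJ)/def2-SVP to estimate the one at B3LYP-D3(BJ)/def2-TZVP, give or take 1.0 kcal/mol (how far the span above reaches from its median); what the margin covers is the shift's spread among the counted steps, not the error of either level. Applied to this step, the rule turns -45.4 kcal/mol into -42.5 kcal/mol (plus 2.9 kcal/mol), against -42.4 kcal/mol at B3LYP-D3(BJ)/def2-TZVP; the difference, 0.1 kcal/mol, is inside the margin.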